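`CC(C)C[C@@:7]1(C)[CH:8]=[CH:6][CH2:3][S:5]1(=O)=O>>CC(C)C/[C:7](C)=[CH:8]/[CH:6]=[CH2:3].O=[S:5]=O`

`C[C@@:7]1(C2CC2)[CH:8]=[CH:6][CH2:3][S:5]1(=O)=O>>C/[C:7](C1CC1)=[CH:8]\[CH:6]=[CH2:3].O=[S:5]=O`

The two reactions drawn here belong to one class: read from left to right, each is a cheletropic loss of sulfur dioxide from a 3-sulfolene to a diene.

The single change between the two structures is the group on C7: an isobutyl group in the isobutyl member, a cyclopropyl group in the cyclopropyl member. Each reactant is a five-membered cyclic sulfone whose ring runs from C7 through C8, C6, C3 and S5 back to C7. S5 carries two oxygen atoms, C8 and C6 share the ring's double bond, and C3 is a methylene group. C7 is a quaternary ring carbon: besides S5 and C8, it bears a methyl group, present in both members, and the group that differs. That places the varied group directly on an atom that loses a bond. In both reactions, C7-S5 and C3-S5 break, and no new bond forms between separate fragments. Within the carbon chain, C7-C8 rises to a double bond, C6-C3 rises to a double bond, and C8-C6 drops to a single bond. S5 and its two oxygen atoms make up the sulfur dioxide product. The other product is an open-chain diene with a methylene end at C3; its other end, C7, carries the methyl group and the isobutyl or cyclopropyl group.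

The two barriers have one kind of zero: the reactant at its lowest located minimum; the energies at both levels rest on the geometries optimised at B3LYP-D3(BJ)/def2-SVP; electronic energy and the gas phase hold for every barrier here; at 1.0 kcal/mol or less a gap counts as too close to call.

At B3LYP/def2-SVP the calculation gives 21.7 kcal/mol for the isobutyl member and 19.4 kcal/mol for the cyclopropyl member; between the two lies a gap of 2.3 kcal/mol, the cyclopropyl member being the lower.

At B3LYP-D3(BJ)/def2-SVP the barrier is 22.5 kcal/mol for the isobutyl member and 19.6 kcal/mol for the cyclopropyl member; the gap is 2.9 kcal/mol, and the lower barrier is the cyclopropyl member's.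

With the change of level the isobutyl member's barrier moves by +0.8 kcal/mol and the cyclopropyl member's by +0.2 kcal/mol; the gap between the two, counted as the cyclopropyl member's barrier less the isobutyl member's, changes from -2.3 kcal/mol to -2.9 kcal/mol, by 0.6 kcal/mol.

Among 397 counted pairs that 293 reactions of the class form, the same change of level moves a barrier by 0.7 kcal/mol in the median and a pair's gap by 0.5 kcal/mol, sizes without sign; eight of ten gaps move by 1.1 kcal/mol or less; of the 246 pairs whose gap is called at B3LYP/def2-SVP, the order is kept at B3LYP-D3(BJ)/def2-SVP by 192, turned round by none and too close to call for 54; this pair is among those counted.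

When a further pair of the class is taken up, the gap at B3LYP-D3(BJ)/def2-SVP is estimated as the gap at B3LYP/def2-SVP, plus or minus 1.1 kcal/mol in eight cases of ten; a single barrier moves further, though by less than twice as much: 0.7 kcal/mol in the median against 0.5 kcal/mol; the 1.1 kcal/mol comes from the spread of the gaps' moves and holds nothing of the error of either level.

Here the gap moves by 0.6 kcal/mol and so lies within the 1.1 kcal/mol that eight of ten keep; the cyclopropyl member has the lower barrier at B3LYP/def2-SVP and at B3LYP-D3(BJ)/def2-SVP alike: the order holds.

How often such an estimate holds was counted on some computed cases of the class; for further cases it may hold less often.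

With the geometries unchanged, a better level, ωB97M-V/def2-TZVP, gives barriers of 36.0 kcal/mol for the isobutyl member and 34.4 kcal/mol for the cyclopropyl member.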